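`COC(=O)[N:6]=[N+:1]=[N-:7].C[C:9]([N+](=O)[O-])=[CH2:3]`

Five atoms make up the ring in which the bonds change: N6, N1 and N7 of the azide chain, and C3 and C9 of the alkene. The reaction as drawn is `COC(=O)[N:6]=[N+:1]=[N-:7].C[C:9]([N+](=O)[O-])=[CH2:3]>>COC(=O)[N:6]1[N:1]=[N:7][C@:9](C)([N+](=O)[O-])[CH2:3]1`. As drawn, from left to right, this step is a 1,3-dipolar cycloaddition of an azide to an alkene.

Take the two partners atom by atom. In `COC(=O)[N:6]=[N+:1]=[N-:7]` the chain of three nitrogens runs N6, N1, N7. N6 carries the methoxycarbonyl group, N1 bears the formal positive charge and N7 the formal negative charge. In `[CH2:3]=[C:9](C)[N+](=O)[O-]` the double bond joins C3, a methylene end, to C9, and C9 carries a methyl group and a nitro group. The drawn product is `COC(=O)[N:6]1[CH2:3][C@@:9](C)([N+](=O)[O-])[N:7]=[N:1]1`. Its ring reads N6, N1, N7, C9, C3, with a double bond between N1 and N7. C9 is now a stereocentre, and its four neighbours are N7, C3, the methyl carbon and the nitrogen of the nitro group.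

Throughout, bond orders are Wiberg bond orders in the IAO basis and charges are IAO charges. Two bonds form, N6-C3 and N7-C9. C3-C9 drops to a single bond. N6-N1 drops to a single bond as well.

The atoms to follow are now named, and energies come in with them: unless something else is named, barriers are counted from the complex of the two partners and given in electronic energy, in the gas phase, at B3LYP-D3(BJ)/def2-SVP. How far apart do N6 and C3 stand, and N7 and C9, on the way up to the transition state? At 23% of the stretch of the path in which the bonds change, the electronic energy at B3LYP-D3(BJ)/def2-SVP in the gas phase is 19.3 kcal/mol above the complex of the two partners, with N6-C3 at 2.26 Å (bond order 0.16), N7-C9 at 2.51 Å (0.10).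

Where along the stretch does the transition state lie? 45% of the stretch of the path in which the bonds change lies before the transition state.

How high does it stand? The calculation gives a 23.0 kcal/mol barrier above the complex of the two partners, in electronic energy at B3LYP-D3(BJ)/def2-SVP in the gas phase, beside a 26.6 kcal/mol barrier above the complex of the two partners, in electronic energy at ωB97M-V/def2-TZVP//B3LYP-D3(BJ)/def2-SVP in the gas phase.

Is this transition state early or late? Early or late is judged here by the bond orders: on average the two forming bonds have come 34% of their way at the transition state (early under 40%, late over 60%), which makes it early; the place on the way, in per cent of the stretch, is a second measure. The path runs in one stage.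

What do N6-C3 and N7-C9 measure once the transition state is passed? At 75% of the stretch of the path in which the bonds change, the electronic energy at B3LYP-D3(BJ)/def2-SVP in the gas phase is 10.0 kcal/mol above the complex of the two partners, with N6-C3 at 1.72 Å (bond order 0.77), N7-C9 at 1.91 Å (0.66).

In the calculation, the path goes on beyond the point at 75% of that stretch: the energy there is still 25.8 kcal/mol above the minimum at the product end of the path. The computed step has a reaction energy of -15.8 kcal/mol between the minima at the two ends of the path, in electronic energy at B3LYP-D3(BJ)/def2-SVP in the gas phase.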